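The structures come first: `N[C:4](=O)[CH2:8]C[N:6]=[O:7]>>N[C:4](=O)[O:7][N:6]1C[CH2:8]1`.

The forecaster pictured one concerted rearrangement, with the carbamoyl group moving from carbon to oxygen as the chain closed into a ring.

What do the structures themselves show? In the reactant C4 carries the amino group and the carbonyl oxygen and is bonded to the methylene carbon C8. One further carbon links C8 to N6, which is double-bonded to O7. In the product C4 is bonded to O7, and N6 stands in a three-membered ring with C8 and that further carbon. So C8-C4 breaks, C8-N6 and C4-O7 form, and N6-O7 drops to a single bond.

How hard should such a step be? The forecaster judged that C4 would be acylating a weakly nucleophilic oxygen at O7. It reasoned that C8 would depart as an unstabilized methylene with no leaving-group character. The forecaster reasoned that no smooth pericyclic array would be on offer, and it judged that the geometry of the transition state would be cramped. The forecaster thought the amino group would give some stabilization as C4 became more cationic, and it reasoned that a polar, zwitterionic flavor would lower the climb somewhat. The forecaster concluded that this relief would go only part of the way.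

What of the bonds at the saddle point? The forecaster reasoned that C8 would have to be partly detached from C4 and partly bonded to N6 in the same moment. It expected C8-C4 to be stretched beyond a normal single bond. It expected C8-N6 to be comparably long, since both changes had to be partly made together.

And the look of the transition state as a whole? The forecaster reasoned that the bond changes would be synchronous and that the cost would build on both sides. It concluded that the transition state would sit midway between reactant and product.

What does the calculation give for the climb? For the energies, the level is B3LYP-D3(BJ)/def2-SVP in the gas phase and the energies are given in electronic energy, unless something else is named; a barrier is counted from the minimum at the reactant end of the path. The climb comes out as a 92.0 kcal/mol barrier in electronic energy above the minimum at the reactant end of the path at M06-2X/def2-TZVP//B3LYP-D3(BJ)/def2-SVP in the gas phase. Beside it stands a 92.7 kcal/mol barrier in electronic energy above the minimum at the reactant end of the path at ωB97M-V/def2-TZVP//B3LYP-D3(BJ)/def2-SVP in the gas phase. And then there is a 92.8 kcal/mol barrier in electronic energy above the minimum at the reactant end of the path at B3LYP-D3(BJ)/def2-SVP in the gas phase. The blind forecast of 60.0 kcal/mol for the barrier in electronic energy above the minimum at the reactant end of the path at B3LYP-D3(BJ)/def2-SVP in the gas phase came out 32.8 kcal/mol too low.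

Where do the two ends of the path stand against each other? The step as a whole comes with a 4.2 kcal/mol reaction energy in electronic energy between the minima at the two ends of the path at B3LYP-D3(BJ)/def2-SVP in the gas phase.

Now the distances, bond by bond. At the ring closure the optimised structure has C8-N6 measuring 1.74 Å at the transition state, and the path ends with C8-N6 measuring 1.47 Å at the product end of the path. The blind forecast of 2.05 Å for C8-N6 at the transition state came out 0.31 Å too long.

The bond that breaks opens the path with C8-C4 measuring 1.53 Å at the reactant end of the path and then shows C8-C4 measuring 2.18 Å at the transition state. The forecast of 2.15 Å for C8-C4 came out 0.03 Å too short, which counts as a hit.

The remaining bond appears with C4-O7 measuring 2.01 Å, and the path closes with C4-O7 measuring 1.37 Å at the product end of the path.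

Which motion carries the atoms across the saddle point? The structure there has a single imaginary frequency of 887i cm-1. Of the stretching of the three forming and breaking bonds in the imaginary mode, C4-O7 makes up 42%.

Where does the charge sit on the atoms that trade partners? Bond orders are Wiberg bond orders in the IAO basis and charges are IAO charges. The oxygen goes from O7 with a charge of -0.24 e at the reactant end of the path to O7 with a charge of -0.52 e at the transition state. The carbonyl carbon goes from C4 with a charge of 0.43 e at the reactant end of the path to C4 with a charge of 0.57 e at the transition state.

How far has each bond come? The saddle point carries a C8-N6 bond order of 0.56, a C4-O7 bond order of 0.27 and a C8-C4 bond order of 0.29. Alongside these stands an N6-O7 bond order of 1.19. C8-N6 stands at 56% of its change in bond order, and C4-O7 stands at 27% of its change in bond order. C8-C4 stands at 70% of its change in bond order. C8-N6 is further along than C4-O7 at the transition state, and at the transition state, C4-O7 is less advanced than C8-C4. Along the path C8-C4 changes before C4-O7. The step has a synchronicity of 0.76 at the transition state. The bond changes are thus less synchronous than the forecaster expected, with C4-O7 lagging behind. On average the three forming and breaking bonds stand at 51% of their change in bond order at the transition state. On the position between the two ends, the blind forecast that the transition state would be central holds: this is a central transition state.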